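We start with the groups on the reacting atoms, and the board shows `N#C/[CH:9]=[CH:8]\[CH:5]=[CH2:1].CN(C)C(=O)[C:3]#[CH:4]>>CN(C)C(=O)[C:3]1=[CH:4][C@H:9](C#N)[CH:8]=[CH:5][CH2:1]1`. In the cyano-bearing chain, C9 carries the cyano group and its neighbour is C8, while C1 at the other end is a plain methylene end. On the alkyne, C3 carries the dimethylamide group through its carbonyl carbon, and C4 holds a hydrogen and nothing else. Two bonds form, C1-C3 and C9-C4, and the drawn product has a six-membered ring that contains both. C1-C5 drops to a single bond, C8-C9 drops to a single bond, and C5-C8 rises to a double bond. C3-C4, triple on the left, is a double bond on the right.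

The step drawn here, read from left to right, is a Diels-Alder reaction with an alkyne as the dienophile. Turning an acyl group about its bond to the alkyne carbon can give more than one saddle point, and only one of them is given here, so its barrier is not shown to be the lowest; a check of eight reactions of amide, aldehyde, trifluoromethyl ketone and diester alkynes (b3lyp-d3bj with def2-svp, up to five starts each) found two to four, the two lowest about the same in height on six, close on two.

We keep one set of structures on the board: the saddle point and the minima on both sides are optimised at B3LYP-D3(BJ)/def2-SVP, and each other level is a single point on those geometries. At the saddle point the reacting atoms form a ring of six atoms. How high is the barrier at the level of the geometry, what is the reaction energy, and how far do both numbers differ from one level to the next?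

Unless the sentence names something else, read every energy as electronic energy at B3LYP-D3(BJ)/def2-SVP in the gas phase and every barrier as measured from the separated molecules. The calculation gives a barrier that comes to 16.2 kcal/mol above the separated molecules, in electronic energy at B3LYP-D3(BJ)/def2-SVP in the gas phase. For the step as a whole we have a reaction energy of -60.7 kcal/mol between the separate, relaxed molecules of the two sides, in electronic energy at B3LYP-D3(BJ)/def2-SVP in the gas phase.

Now we keep the basis set and take B3LYP/def2-SVP. This single point has a barrier that comes to 26.8 kcal/mol above the separated molecules, in electronic energy at B3LYP/def2-SVP//B3LYP-D3(BJ)/def2-SVP in the gas phase. For the two sides of the step it has a reaction energy of -52.6 kcal/mol between the separate, relaxed molecules of the two sides, in electronic energy at B3LYP/def2-SVP//B3LYP-D3(BJ)/def2-SVP in the gas phase. In electronic energy in the gas phase, the change from B3LYP-D3(BJ)/def2-SVP to B3LYP/def2-SVP//B3LYP-D3(BJ)/def2-SVP raises the barrier, counted from the separated molecules, by 10.6 kcal/mol.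

Another functional comes up next, with two basis sets: M06-2X/6-311+G(d,p), then M06-2X/def2-TZVP. The first of them yields a barrier that comes to 20.0 kcal/mol above the separated molecules, in electronic energy at M06-2X/6-311+G(d,p)//B3LYP-D3(BJ)/def2-SVP in the gas phase. Beside it we write a reaction energy of -59.4 kcal/mol between the separate, relaxed molecules of the two sides, in electronic energy at M06-2X/6-311+G(d,p)//B3LYP-D3(BJ)/def2-SVP in the gas phase. In electronic energy in the gas phase, the change from B3LYP-D3(BJ)/def2-SVP to M06-2X/6-311+G(d,p)//B3LYP-D3(BJ)/def2-SVP raises the barrier, counted from the separated molecules, by 3.8 kcal/mol.

The second of them yields a barrier that comes to 21.3 kcal/mol above the separated molecules, in electronic energy at M06-2X/def2-TZVP//B3LYP-D3(BJ)/def2-SVP in the gas phase. Beside that goes a reaction energy of -57.9 kcal/mol between the separate, relaxed molecules of the two sides, in electronic energy at M06-2X/def2-TZVP//B3LYP-D3(BJ)/def2-SVP in the gas phase. In electronic energy in the gas phase, the change from B3LYP-D3(BJ)/def2-SVP to M06-2X/def2-TZVP//B3LYP-D3(BJ)/def2-SVP raises the barrier, counted from the separated molecules, by 5.1 kcal/mol.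

One more single point remains on the board. Here the calculation has a barrier that comes to 23.1 kcal/mol above the separated molecules, in electronic energy at ωB97X-D/def2-TZVP//B3LYP-D3(BJ)/def2-SVP in the gas phase. The two sides of the step stand at a reaction energy of -60.6 kcal/mol between the separate, relaxed molecules of the two sides, in electronic energy at ωB97X-D/def2-TZVP//B3LYP-D3(BJ)/def2-SVP in the gas phase. In electronic energy in the gas phase, the change from B3LYP-D3(BJ)/def2-SVP to ωB97X-D/def2-TZVP//B3LYP-D3(BJ)/def2-SVP raises the barrier, counted from the separated molecules, by 6.9 kcal/mol.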